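In `COC(=O)[C:4]([C:7](C(C)C)=[CH2:9])=[N+:6]=[N-:3]>>COC(=O)[C:4]1=[C:7](C(C)C)[CH2:9][N:3]=[N:6]1` one bond has to be made, C9-N3, and none has to be broken outright; the remaining changes are changes of bond order along the chain of atoms that links these two ends. The step drawn here, read from left to right, is a 1,5-electrocyclisation of a vinyldiazo compound to a 3H-pyrazole. The reactant is an open-chain molecule, and the chain of five heavy atoms that matters here runs C9, C7, C4, N6, N3. C4 is the diazo carbon. It carries the methyl ester group through the carbonyl carbon, the diazo nitrogens through N6, and the alkene through C7. N6 bears the formal positive charge and the terminal N3 the formal negative charge; N3 carries no substituent. C7 carries an isopropyl group, and its double bond runs to C9, a methylene end with two hydrogens and no other substituent. The two atoms that must meet are thus the two termini of the chain. C9-C7 and C4-N6 drop to single bonds, and C7-C4 rises to a double bond. N6-N3 is drawn as a double bond on both sides of the arrow. The ester group and the isopropyl group stand outside the bond changes as drawn. The product is a five-membered ring of C4, C7, C9, N3 and N6 with both formal charges gone: C9 is now a ring methylene, joined by single bonds to C7 and N3, and the new ring double bond carries the ester group on C4 and the isopropyl group on C7. Geometries from B3LYP-D3(BJ)/def2-SVP; on them electronic energies in the gas phase, barriers from the reactant at its lowest located minimum. 25.9 kcal/mol at B3LYP-D3(BJ)/def2-SVP, 26.0 kcal/mol at B3LYP-D3(BJ)/def2-TZVP: this step's barrier moves by +0.1 kcal/mol between the two. Eight of ten of the 54 steps of its class computed alike show a move between -0.8 kcal/mol and +0.2 kcal/mol, with a median of 0.0 kcal/mol: this step lies inside that span. Between B3LYP-D3(BJ)/def2-SVP and B3LYP-D3(BJ)/def2-TZVP the class's median move is small, 0.0 kcal/mol: on a next step of this class computed alike it is the allowance that counts: 0.8 kcal/mol around the barrier at B3LYP-D3(BJ)/def2-SVP with the median added, as in eight of ten or more of these steps. On this step itself 25.9 kcal/mol with the median added gives 25.9 kcal/mol, 0.1 kcal/mol from the 26.0 kcal/mol at B3LYP-D3(BJ)/def2-TZVP: within that allowance; without the median added the miss is 0.1 kcal/mol; this step is one of the 54 steps counted.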